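Which groups sit at the reacting atoms can be read from the reaction as drawn, `c1coc([C:7](COC/[CH:8]=[CH:9]/[CH:5]=[CH2:3])=[CH2:4])n1>>c1coc([C@@:7]23COC[C@@H:8]2[CH:9]=[CH:5][CH2:3][CH2:4]3)n1`. As drawn, from left to right, this step is an intramolecular Diels-Alder reaction. The reactant `[CH2:3]=[CH:5]/[CH:9]=[CH:8]/COC[C:7](=[CH2:4])c1ncco1` is a single open chain with two unsaturated parts. The four carbons C3, C5, C9 and C8 make up the diene. C3 is an unsubstituted methylene end, doubly bonded to C5. C5 and C9 each bear one hydrogen and are joined by a single bond. C9 is doubly bonded to C8, which bears one hydrogen and one end of a tether. The other unsaturated part is the double bond C4-C7. C4 is a second methylene end, and C7 bears no hydrogen. C7 carries an oxazole ring, attached through the ring carbon that lies between oxygen and nitrogen, and it also carries the other end of the tether. That tether has three atoms, a methylene group, an ether oxygen and a second methylene group, and it links C7 to C8. Two new bonds form: C3-C4 joins the two methylene ends, and C8-C7 joins the two tethered carbons. C5-C9 rises to a double bond. C3-C5 drops to a single bond, C9-C8 drops to a single bond and C4-C7 drops to a single bond. The product `[CH:5]1=[CH:9][C@H:8]2COC[C@@:7]2(c2ncco2)[CH2:4][CH2:3]1` has two new rings sharing the C8-C7 bond: a six-membered carbocycle with C5-C9 as its one double bond, and a five-membered ring holding the ether oxygen. C7 is now a quaternary carbon that bears the oxazole ring, and C8 bears one hydrogen; both are stereocentres as drawn. Geometries from B3LYP-D3(BJ)/def2-SVP; on them electronic energies in the gas phase, barriers from the reactant at its lowest located minimum. This step's barrier reads 27.6 kcal/mol at B3LYP/def2-SVP and 19.8 kcal/mol at B3LYP-D3(BJ)/def2-SVP, a move by -7.8 kcal/mol. Among the 329 steps of its class computed alike the median move is -7.3 kcal/mol; between -9.0 kcal/mol and -4.6 kcal/mol lie eight of ten: this step lies inside that span. Add the class's median to a barrier at B3LYP/def2-SVP: in eight of ten or more of these steps the sum lay within 2.7 kcal/mol of the barrier at B3LYP-D3(BJ)/def2-SVP; on a next step of the class allow for as much. For this step the sum is 20.3 kcal/mol and the barrier at B3LYP-D3(BJ)/def2-SVP 19.8 kcal/mol: 0.5 kcal/mol apart, within the allowance.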